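`Br[c:5]1o[cH:3][cH:8][cH:7]1.Clc1ccccc1[CH:9]=[O:4]`

What happens to this ring closure when the 2-chlorophenyl group on C9 is exchanged for a 3-fluorophenyl group?

Let us begin with what the drawing tells us, taking the 2-chlorophenyl case: `Br[c:5]1o[cH:3][cH:8][cH:7]1.Clc1ccccc1[CH:9]=[O:4]>>Clc1ccccc1[C@@H:9]1[C@H:3]2O[C@:5](Br)([CH:7]=[CH:8]2)[O:4]1`. The furan `Br[c:5]1[cH:7][cH:8][cH:3]o1` carries bromine on C5, and C5 is one of the atoms that gains a bond. Its partner is the aldehyde, `[O:4]=[CH:9]c1ccccc1Cl` in one member and `[O:4]=[CH:9]c1cccc(F)c1` in the other. C3-C9 forms and C5-O4 forms, so the aldehyde bridges C3 and C5 of the furan. The group that changes sits on C9 itself, an atom that gains a bond. In the 2-chlorophenyl member the chlorine stands on the ring carbon adjacent to the carbon bearing C9. In the 3-fluorophenyl member the fluorine stands with one ring carbon between it and that carbon.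

What might one guess from these structures alone? The forecaster reasoned that anything making C9 more positive should lower the barrier. It reasoned that the ortho chlorine would pull harder on C9 because it would stand closer than the meta fluorine. It argued that the chlorine would also twist the aryl ring slightly out of conjugation with the carbonyl. It thought that C9 would then be more electrophilic. The forecaster judged that any penalty from the chlorine lying near the furan would count for less than this electronic effect. The forecaster expected the 2-chlorophenyl member to have the lower barrier, and it guessed a figure for the gap.

Unless something else is named, an energy here is an electronic energy at ωB97M-V/def2-TZVP on geometries from B3LYP-D3(BJ)/def2-SVP in the gas phase and a barrier is counted from the separated molecules. The blind forecast that the 2-chlorophenyl member would have the lower barrier holds: the barrier in electronic energy above the separated molecules at ωB97M-V/def2-TZVP//B3LYP-D3(BJ)/def2-SVP in the gas phase for the 3-fluorophenyl member, 24.3 kcal/mol, is higher than that for the 2-chlorophenyl member, 22.0 kcal/mol. As for the size of the gap, the blind forecast of 1.2 kcal/mol for the gap by which the 2-chlorophenyl member would lie below the other, both barriers taken in electronic energy above the separated molecules at ωB97M-V/def2-TZVP//B3LYP-D3(BJ)/def2-SVP in the gas phase, came out 1.1 kcal/mol too small, which counts as a hit. Stated as one step between the members, the barrier in electronic energy above the separated molecules at ωB97M-V/def2-TZVP//B3LYP-D3(BJ)/def2-SVP in the gas phase of the 3-fluorophenyl member lies 2.3 kcal/mol above that of the 2-chlorophenyl member.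

Now take each member's transition state, where the reacting atoms form a ring of six atoms, endo in both. The varied group stands on C9. The bond to ask about next is C3-C9, and then C5-O4. Bond orders are Wiberg bond orders in the IAO basis, at B3LYP-D3(BJ)/def2-SVP. At the transition state of the 2-chlorophenyl member, C5-O4 is less advanced than C3-C9. Turning to the fluorine-bearing partner, at the transition state of the 3-fluorophenyl member, C5-O4 is less advanced than C3-C9. Set side by side, the two members are about the same in the C3-C9 distance, the C5-O4 distance, the mean share of their change in bond order that the two forming bonds have made and the synchronicity, all at the transition state. Along the path, the transition state is central in both members.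

That leaves the far end of the step. On where each member ends up, the reaction energy in electronic energy between the separate, relaxed molecules of the two sides at ωB97M-V/def2-TZVP//B3LYP-D3(BJ)/def2-SVP in the gas phase for the 3-fluorophenyl member, 1.9 kcal/mol, is higher than that for the 2-chlorophenyl member, -0.4 kcal/mol. Finally, the barrier in electronic energy above the separated molecules at B3LYP-D3(BJ)/def2-SVP in the gas phase for the 3-fluorophenyl member, 24.2 kcal/mol, is higher than that for the 2-chlorophenyl member, 21.6 kcal/mol.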